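The reaction is `C[c:5]1[nH][c:9](O)[cH:7][c:4]1N>>C[C:5]12N[C:9]1(O)[CH:7]=[C:4]2N`. In this step a carbon-carbon bond forms, an aromatic carbon-carbon bond becomes a double bond, two aromatic carbon-carbon bonds become single bonds and two aromatic carbon-nitrogen bonds become single bonds; the steps of its class, steps that start from one molecule, taken from two public data sets and computed anew, all share this pattern of bonds between the same elements. Of a structure only the changing bonds, and which of them have an atom in common, decide on membership; 9 non-hydrogen atoms is the largest member's size. The bond to be made joins C9 and C5, two ring carbons that are both bonded to the ring nitrogen. No bond breaks: C9-C7 drops to a single bond, C5-C4 drops to a single bond and C4-C7 rises to a double bond. The reactant is a five-membered pyrrole ring, running from the nitrogen, which carries a hydrogen, through C9, C7 and C4 to C5 and back to the nitrogen. Its ring carbons bear four different groups: C5 a methyl group, C9 a hydroxyl group, C4 an amino group and C7 a hydrogen. The bonds from the nitrogen to C5 and to C9 are single bonds in the product. The product is bicyclic: the new C9-C5 bond closes a three-membered ring with the nitrogen and a four-membered carbon ring through C7 and C4, and the two rings share that bond. C5 now bears the methyl group, the nitrogen, C9 and C4; C9 bears the hydroxyl group, the nitrogen, C5 and C7; C7 and C4 carry the one double bond of the product, with the hydrogen on C7 and the amino group on C4. In this class one molecule passes through the saddle point; level, geometries and harmonic frequencies: B3LYP-D3(BJ)/def2-SVP; an ideal gas, 298.15 K, 1 atm; barriers count from the minimum at the reactant end of the path. Zero-point energy, thermal enthalpy and entropy all change on the way up; the first two changes, and minus the temperature times the third, make the electronic barrier a free energy of activation. In electronic energy the barrier is 83.3 kcal/mol, in free energy 82.0 kcal/mol: this step's correction comes to -1.3 kcal/mol. Four in five of 58 counted steps of the class show a correction from -2.8 kcal/mol to -0.9 kcal/mol, median -1.8 kcal/mol; this step's correction lies inside that range. An estimate for a further step of the class: its electronic barrier with 1.8 kcal/mol taken off, give or take 1.0 kcal/mol; at least four counted steps in five bear that out. Checked on this step itself: 81.5 kcal/mol from the rule, 82.0 kcal/mol from the calculation, a distance of 0.5 kcal/mol, inside the margin.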